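The forecaster saw the drawing, the bonds that change, the level and the medium, and it saw none of the numbers of the calculation. The drawing is `C[Se@@:6](=[O:5])[C:7](C)(C)[CH:4](CC#N)CC#N>>C[Se:6][OH:5].C[C:7](C)=[C:4](CC#N)CC#N`. The step drawn here, read from left to right, is a selenoxide syn elimination.

Read it the way you would read any scheme before setting up a reaction. Selenium carries a methyl group and the oxygen O5, and it is tied to the carbon skeleton through C7. That carbon also bears two methyl groups and C4. C4 bears two cyanomethyl groups and the one hydrogen that matters here, H4. On the right of the arrow, the former H4 sits on O5, selenium has kept its methyl group and its oxygen, and the carbon skeleton has become an alkene. H4-O5 forms, while H4-C4 and C7-Se6 break. C4-C7 rises to a double bond, and Se6-O5 drops to a single bond. O5 reaching H4 closes a ring of five atoms: O5, Se6, C7, C4 and H4.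

The forecaster pictured all of this happening in one cyclic movement. The forecaster thought that the fully substituted C7 would be relieved as selenium departed and both carbons flattened toward the alkene. It expected this to push the starting material up relative to the transition state. The forecaster reasoned that the two cyanomethyl groups on C4 would pull electron density away and make H4 more willing to move as a proton toward the basic oxygen. It judged the polarized selenium-oxygen bond to favour the hydrogen transfer. It expected the two substituent effects to bring the barrier down a little from its starting estimate. The hydrogen should sit roughly midway between C4 and O5, the forecaster reasoned, with C7-Se6 only partly broken. The forecaster concluded that the transition state would be central.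

Now to the calculation, starting with the energy, where here the level is ωB97M-V/def2-TZVP//B3LYP-D3(BJ)/def2-SVP in the gas phase, energies are told in electronic energy and a barrier is measured from the reactant at its lowest located minimum, save where something else is named. For this step the calculation arrives at a barrier of 21.7 kcal/mol in electronic energy above the reactant at its lowest located minimum at ωB97M-V/def2-TZVP//B3LYP-D3(BJ)/def2-SVP in the gas phase. The blind forecast of 17.0 kcal/mol for the barrier in electronic energy above the reactant at its lowest located minimum at ωB97M-V/def2-TZVP//B3LYP-D3(BJ)/def2-SVP in the gas phase came out 4.7 kcal/mol too low. The overall balance of the step comes to a -0.5 kcal/mol reaction energy in electronic energy between the separate, relaxed molecules of the two sides at ωB97M-V/def2-TZVP//B3LYP-D3(BJ)/def2-SVP in the gas phase.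

What does the path look like on the way over? The path has a single stage. The saddle point carries a single imaginary frequency of 925i cm-1. Of the stretching of the three forming and breaking bonds in the imaginary mode, H4-O5 makes up 52%. Of the stretching of the three forming and breaking bonds in the imaginary mode, C7-Se6 makes up 0%.

Next, the geometry around the moving hydrogen. The optimised structures have H4-O5 measuring 0.97 Å at the product end of the path and H4-O5 measuring 1.29 Å at the transition state. The forecast of 1.32 Å for H4-O5 came out 0.03 Å too long, which counts as a hit. On the carbon side of that hydrogen, the computed path has H4-C4 measuring 1.11 Å at the reactant end of the path and H4-C4 measuring 1.31 Å at the transition state. The forecast of 1.33 Å for H4-C4 came out 0.02 Å too long, which counts as a hit. The carbon-selenium bond shows C7-Se6 measuring 2.10 Å at the reactant end of the path and C7-Se6 measuring 2.54 Å at the transition state.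

Turning to the electrons, by bond order is meant the Wiberg bond order in the IAO basis, by charge the IAO charge, at B3LYP-D3(BJ)/def2-SVP. The two bonds to hydrogen show an H4-O5 bond order of 0.40 at the transition state and an H4-C4 bond order of 0.49. The bond order of C7-Se6 at the transition state, 0.43, is smaller than that of H4-C4, 0.49. In the rest of the ring, the saddle point has a C4-C7 bond order of 1.24 at the transition state and an Se6-O5 bond order of 1.07. On selenium, the computed values are a charge of 1.02 e on Se6 at the reactant end of the path and a charge of 0.68 e on Se6 at the transition state. Its oxygen partner has a charge of -0.85 e on O5 at the reactant end of the path and a charge of -0.72 e on O5 at the transition state.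

How far has the whole change come at the top of the climb? On average the three forming and breaking bonds stand at 44% of their change in bond order. C7-Se6 has made 43% of its change in bond order. For the two bonds to hydrogen, along the path H4-C4 and H4-O5 change together, and H4-C4 and H4-O5 are about equally far along at the transition state. The calculation also assigns the step a synchronicity of 0.99 at the transition state. The blind forecast that the transition state would be central holds: the saddle point is central.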